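Let us begin with what the forecaster had in front of it: the drawn structures, the bonds that change, and what was asked. Here is the drawing, so that you can read it too: `[c:8]1(c(F)c(c(cc1CN1CCC(CC1)C(=O)c1ccc(Cl)cc1)CN1CCC(C(c2ccc(cc2)Cl)=O)CC1)F)[O-:5].c1cc([CH2:4][Br:6])ccc1F>>c1(c(F)c(CN2CCC(C(=O)c3ccc(cc3)Cl)CC2)cc([c:8]1[O:5][CH2:4]c1ccc(cc1)F)CN1CCC(CC1)C(c1ccc(Cl)cc1)=O)F.[Br-:6]`.

The drawing shows a halide displacement at carbon by an aryloxide.

Read it with me. On the left stands the substrate, with its negative charge on O5, and O5 is bonded to the ring carbon C8. Beside it stands the fluorobenzyl bromide, whose methylene carbon C4 carries Br6. On the right, O5-C4 is a new bond, C4-Br6 is lost, and bromide is a separate ion. And what could the forecaster not see? It had no energy, no length and no bond order, only the drawing.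

So how did it reason? The forecaster reasoned that the charge on O5 would spread into the ring and that the two ring fluorines would stabilise it further. It judged this oxygen to be a moderate nucleophile. The forecaster thought the aminomethyl arms should raise the barrier slightly. It argued that the benzylic position should help, and that bromide would be a good leaving group. The forecaster reasoned that bromide would be a much weaker base than this phenoxide, and that the transition state should be early to balanced. It expected C4-Br6 to be stretched at the transition state and O5-C4 to stand above its final length.

Now you can turn to the calculation.

A neural network potential named OrbMol v2 provided the coordinates and energies. Barriers start from the complex of the two partners, as gas-phase electronic energy, unless said otherwise.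

How high is the climb, then? For this step the computation gives a barrier that comes to 12.4 kcal/mol. The blind forecast of 11.0 kcal/mol for the barrier proved 1.4 kcal/mol too low. The barrier rests on a single starting conformer.

Next, look at the saddle point itself. Bond orders (Wiberg) and charges come from GFN2-xTB. There you find an O5-C4 bond order of 0.28 at the saddle, with a C4-Br6 bond order of 0.49 and a C8-O5 bond order of 1.32.

Where does the charge go? The substrate has given up charge at the saddle point, and the fluorobenzyl bromide has taken up charge at the saddle point.

That leaves the lengths, and we take the new bond to begin with. The optimised structures have O5-C4 measuring 1.47 Å at the path's end and O5-C4 at 2.07 Å at the saddle. The guess of 2.05 Å for O5-C4 was 0.02 Å too short.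

And the bond to bromine? Here you read C4-Br6 at 1.99 Å at the reactant end and C4-Br6 at 2.46 Å at the transition state. The guess of 2.35 Å for C4-Br6 lay 0.11 Å too short. The potential approximates ωB97M-V with def2-TZVPD.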